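`CCC[C:4](=[CH2:1])[CH2:5][O:9][S@:8](C)=O`

The bonds to be made and broken are C1-S8 and C5-O9: which does what in `CCC[C:4](=[CH2:1])[CH2:5][O:9][S@:8](C)=O>>CCC[C:4]([CH2:1][S@@:8](C)(=O)=[O:9])=[CH2:5]`, and what stands on each side?

As drawn, from left to right, this step is a [2,3] rearrangement of an allyl sulfinate to an allyl sulfone.

C1-S8 forms, a new bond on the product side, and C5-O9 breaks and is lost. On the left stands the allyl sulfinate. Its C4 carries a propyl chain, the methylene end C1 through a double bond, and the methylene C5, which holds O9. O9 links C5 to S8, and S8 carries a methyl group and a second, unlabelled oxygen through a double bond. On the right stands the allyl sulfone. Its S8 is bonded to C1, to the methyl group and to two oxygens, O9 and the unlabelled one, each drawn with a double bond. C1 keeps two hydrogens and now bridges S8 and C4, and C5, also with two hydrogens, is the methylene end of the alkene. C1-C4 drops to a single bond, C4-C5 rises to a double bond, and O9-S8 rises to a double bond. S8 goes from three bonded partners to four, O9 from two to one. At the transition state the reacting atoms C1, C4, C5, O9 and S8 form a ring of five atoms.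

Electronic energies in the gas phase are used throughout; both levels are run on one set of geometries, from B3LYP-D3(BJ)/def2-SVP; reaction energies are differences between the reactant and the product, each at its lowest located minimum.

This step's reaction energy reads 3.0 kcal/mol at B3LYP-D3(BJ)/def2-SVP and -11.9 kcal/mol at B3LYP-D3(BJ)/def2-TZVP: the reaction energy shifts by -14.9 kcal/mol; the reaction energy's sign turns between the two levels.

In this class, with 97 steps counted, the same change of level shifts the reaction energy by -14.5 kcal/mol in the median, by -15.4 kcal/mol to -13.2 kcal/mol in eight of ten; among those counted, this step lies inside that span.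

On a further step of the class, take 14.5 kcal/mol off its reaction energy at B3LYP-D3(BJ)/def2-SVP to estimate the one at B3LYP-D3(BJ)/def2-TZVP, give or take 1.3 kcal/mol (how far the span above reaches from its median); it is the shift's spread that the margin measures: how near either level comes to the true value is another matter.

Applied to this step, the rule turns 3.0 kcal/mol into -11.5 kcal/mol (less 14.5 kcal/mol), against -11.9 kcal/mol at B3LYP-D3(BJ)/def2-TZVP; 0.4 kcal/mol apart, inside the margin.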